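What the forecaster could see were the structures, the bonds that change, the level and the medium; what it could not see was any number of the calculation. The step in front of it is this one: `C[C@:1]1(c2cc(F)cc(F)c2)[CH:9]=[CH:5][CH2:6][S:3]1(=O)=O>>C/[C:1](c1cc(F)cc(F)c1)=[CH:9]/[CH:5]=[CH2:6].O=[S:3]=O`. The step drawn here, read from left to right, is a cheletropic loss of sulfur dioxide from a 3-sulfolene to a diene.

What do the structures themselves say? The ring has five atoms: C1, C9, C5, C6 and S3. S3 carries two oxygens and is bonded to C1 and C6. C1 bears a methyl group and a phenyl ring with two fluorines, and C6 is a methylene with no substituent. C9 and C5 are joined by the ring's double bond. Reading across the arrow, C1-S3 and C6-S3 break, and sulfur leaves with its two oxygens as sulfur dioxide. C1-C9 rises to a double bond, C5-C6 rises to a double bond, and C9-C5 drops to a single bond. The organic product is a diene with the methyl group and the aryl ring on one end.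

How hard should the step be? The forecaster reasoned from the unsubstituted ring. It expected the tertiary, benzylic substitution at C1 to make the barrier of that ring smaller. Partial radical or cationic character at C1 should draw help from the aryl ring and the methyl group. The forecaster judged that the two meta fluorines would weaken that help slightly.

What should the two breaking bonds look like at the top of the path? The forecaster pictured both of them stretched past a normal carbon-sulfur single bond and short of full separation. It expected C1-S3 to be the longer, with the help at C1 working on that bond. With a plain methylene at C6, C6-S3 should stay the shorter of the two. The forecaster concluded that the geometry would lie between reactant and separated products, and it judged the transition state central.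

Now to the calculation: what kind of saddle point does it find? The optimised structure carries a single imaginary frequency of 300i cm-1. Of the stretching of the two breaking bonds in the imaginary mode, C6-S3 makes up 74%. Along the path the bonds change in one stage.

How long are the two carbon-sulfur bonds? The reactant ring has C1-S3 measuring 1.91 Å at the reactant end of the path and C6-S3 measuring 1.84 Å. The saddle point has C1-S3 measuring 2.48 Å at the transition state; the forecast of 2.55 Å for C1-S3 came out 0.07 Å too long, which counts as a hit. The second bond appears with C6-S3 measuring 2.25 Å, and the forecast of 2.30 Å for C6-S3 came out 0.05 Å too long, which counts as a hit.

By bond order is meant the Wiberg bond order in the IAO basis, by charge the IAO charge, at B3LYP-D3(BJ)/def2-SVP. What happens to the charges on the atoms that part? S3 starts as S3 with a charge of 1.87 e at the reactant end of the path, and the saddle point has S3 with a charge of 1.48 e at the transition state. The methylene end starts as C6 with a charge of -0.44 e at the reactant end of the path, and the saddle point has C6 with a charge of -0.34 e at the transition state.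

How far have the bonds come by that point? The two breaking bonds stand as C1-S3 with a bond order of 0.25 and C6-S3 with a bond order of 0.38. The carbon chain of the ring has C1-C9 with a bond order of 1.33, C5-C6 with a bond order of 1.35 and C9-C5 with a bond order of 1.51. C1-S3 has made 66% of its change in bond order, and C6-S3 has made 50% of its change in bond order. On average the two breaking bonds stand at 58% of their change in bond order, and the calculation adds a synchronicity of 0.87 at the transition state. As to the look of the saddle point, the blind forecast that the transition state would be central holds: this is a central transition state.

The last question is the height of the climb and where the path ends. Unless something else is named, an energy here is a free energy (low modes after Grimme, 1 M) at PBE0-D3(BJ)/def2-TZVP on geometries from B3LYP-D3(BJ)/def2-SVP in the gas phase, and a barrier is counted from the reactant at its lowest located minimum. For the two sides of the arrow, the calculation has a reaction energy in free energy (low modes after Grimme, 1 M) between the separate, relaxed molecules of the two sides at PBE0-D3(BJ)/def2-TZVP//B3LYP-D3(BJ)/def2-SVP in the gas phase that comes to 3.7 kcal/mol. The climb comes out as a 26.6 kcal/mol barrier in free energy (low modes after Grimme, 1 M) above the reactant at its lowest located minimum at PBE0-D3(BJ)/def2-TZVP//B3LYP-D3(BJ)/def2-SVP in the gas phase. The blind forecast of 29.0 kcal/mol for the barrier in free energy (low modes after Grimme, 1 M) above the reactant at its lowest located minimum at PBE0-D3(BJ)/def2-TZVP//B3LYP-D3(BJ)/def2-SVP in the gas phase came out 2.4 kcal/mol too high.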